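`C[C:3]#[C:8]C.Fc1c(F)c(F)c([S:7][OH:9])c(F)c1F>>C/[CH:3]=[C:8](\C)[S@:7](c1c(F)c(F)c(F)c(F)c1F)=[O:9]`

`C[C:3]#[C:8]C.CC(C)(C)[S:7][OH:9]>>CC(C)(C)[S@:7](/[C:8](C)=[CH:3]/C)=[O:9]`

The two reactions drawn here belong to one class: read from left to right, each is a syn addition of a sulfenic acid to an alkyne over five centres, giving the vinyl sulfoxide.

One group is swapped between the two drawings, the group on S7: pentafluorophenyl in the pentafluorophenyl member, tert-butyl in the tert-butyl member. The rest of the drawing is identical. Pentafluorophenyl is a benzene ring with fluorine on five of its six carbons. The sixth carbon is the one bonded to S7. Tert-butyl is a central carbon carrying three methyl groups, and that central carbon is the one bonded to S7.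

Now the partners. Both members use the same alkyne: a chain of four carbons, C3 and C8 being the triple-bonded pair, with one methyl group on each. The other partner is the sulfenic acid, where S7 holds the varied group and O9, and O9 holds H9.

Bond changes, the same for both members: O9-H9 breaks, C3-H9 forms, C8-S7 forms. C3-C8, triple in the alkyne, is drawn as a double bond in the product. The sulfur-oxygen bond, single in the acid, is drawn double there too.

Worth keeping straight: the varied group sits directly on a reacting atom. That atom is S7, one end of the new bond C8-S7.

Each product is a vinyl sulfoxide. S7 holds O9, the varied group and C8; C8 also holds its methyl group; C3 holds its methyl group and the former H9.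

At 1.0 kcal/mol or less a gap counts as too close to call; all barriers here come from one level, B3LYP-D3(BJ)/def2-SVP, in the gas phase; either member's barrier starts from the separated molecules; the geometries come from B3LYP-D3(BJ)/def2-SVP for both kinds of energy, the harmonic frequencies from the same level; to get the zero-point-corrected energy, the harmonic vibrations' zero-point energy is added to the electronic energy. The pentafluorophenyl member comes to a barrier of 12.9 kcal/mol in electronic energy, the tert-butyl member to one of 11.3 kcal/mol: the tert-butyl member has the lower barrier, by 1.6 kcal/mol. In the zero-point-corrected energy, the pentafluorophenyl member has a barrier of 11.2 kcal/mol and the tert-butyl member one of 9.9 kcal/mol, a gap of 1.3 kcal/mol with the tert-butyl member as the lower. With the change of the kind of energy the pentafluorophenyl member's barrier moves by -1.7 kcal/mol and the tert-butyl member's by -1.4 kcal/mol; the gap between the two, counted as the tert-butyl member's barrier less the pentafluorophenyl member's, changes from -1.6 kcal/mol to -1.3 kcal/mol, by 0.3 kcal/mol. With 208 pairs of 166 reactions of this class counted, barriers move by 1.3 kcal/mol in the median, gaps by 0.2 kcal/mol, each taken without its sign; in eight of ten pairs the gap moves by 0.4 kcal/mol at most; where the gap is called in electronic energy, in 96 pairs, the order holds in the zero-point-corrected energy in 91, turns in none and is too close to call in 5; the count takes in this pair too. When a further pair of the class is taken up, the estimate of the gap in the zero-point-corrected energy is the gap in electronic energy, to within 0.4 kcal/mol in eight cases of ten; the barriers themselves move at least twice as far: 1.3 kcal/mol in the median against 0.2 kcal/mol; these numbers leave aside how near the harmonic treatment comes to the truth. This pair's gap moves by 0.3 kcal/mol, within the allowance of 0.4 kcal/mol; the order of the two holds, with the tert-butyl member the lower in electronic energy as in the zero-point-corrected energy.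

How often such an estimate holds was counted on some computed cases of the class; for further cases it may hold less often.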